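The forecaster could see the structures, the bonds that change, the level of theory and the medium; it could see no number of the calculation. The step as drawn is `C[CH:6]([NH:8]O)[CH3:2].[H]/[N:4]=[N:3]/N>>C/[CH:6]=[N:8]/O.N[N:3]([NH2:4])[CH3:2]`. Partner A is `C[CH:6]([CH3:2])[NH:8]O`, which bears C2, H8, C6 and N8, and partner B is `[H]/[N:4]=[N:3]/N`, which bears N3 and N4.

What must happen can be read off the drawing. Two bonds form, N4-H8 and C2-N3, and two break, H8-N8 and C2-C6. The methyl carbon C2 leaves C6 for N3, and H8 leaves N8 for N4. C6-N8 rises to a double bond and N3-N4 drops to a single bond. The reacting atoms form a ring of six atoms.

How high should the climb be? The forecaster pictured a group transfer of the ene type with a methyl carbon carried in place of a hydrogen. It reasoned that a hydrogen could bridge two heavy atoms at low cost. It reasoned that a methyl carbon would have to be bonded in part to C6 and to N3 at one moment. It judged that neither partner would offer conjugation at that carbon. The forecaster concluded that this passage of the carbon would decide the barrier, and it concluded with a figure counted from the complex.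

How far should the breaking bonds stretch? The forecaster pictured C2 near the midpoint between C6 and N3. It expected C2-C6 to be advanced in breaking. The forecaster thought the hydrogen transfer would be the easier part and would run roughly in step. H8-N8 should be stretched with H8 already close to N4.

What should the transition state look like? The forecaster expected it to be central, since the methyl carbon should stand about midway while C6-N8 should have only partly shortened.

Height comes first. The level is M06-2X/def2-TZVP//B3LYP-D3(BJ)/def2-SVP in the gas phase and the energies are given in electronic energy, unless something else is named; a barrier is counted from the complex of the two partners. For this step the calculation gives a barrier in electronic energy above the complex of the two partners at M06-2X/def2-TZVP//B3LYP-D3(BJ)/def2-SVP in the gas phase that comes to 92.5 kcal/mol. The blind forecast of 62.0 kcal/mol for the barrier in electronic energy above the complex of the two partners at M06-2X/def2-TZVP//B3LYP-D3(BJ)/def2-SVP in the gas phase lies 30.5 kcal/mol under the calculated value. The step as a whole comes with a reaction energy in electronic energy between the minima at the two ends of the path at M06-2X/def2-TZVP//B3LYP-D3(BJ)/def2-SVP in the gas phase that comes to 15.3 kcal/mol.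

How long are the two breaking bonds at the saddle point? On the hydrogen side, the optimised structures have H8-N8 measuring 1.03 Å at the reactant end of the path and H8-N8 measuring 1.59 Å at the transition state. The forecast of 1.30 Å for H8-N8 is 0.29 Å shorter than the calculated value. On the carbon side, the path has C2-C6 measuring 1.53 Å at the reactant end of the path and C2-C6 measuring 2.36 Å at the transition state. The forecast of 2.10 Å for C2-C6 is 0.26 Å shorter than the calculated value.

And the two new bonds? The saddle point has N4-H8 measuring 1.09 Å and C2-N3 measuring 2.38 Å. The finished bonds come to N4-H8 measuring 1.03 Å at the product end of the path and C2-N3 measuring 1.45 Å.

Two questions remain, the flow of charge and the look of the saddle point, and both rest on one convention: the bond orders are of Wiberg's kind, in the IAO basis and the charges are IAO charges, at B3LYP-D3(BJ)/def2-SVP.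

Does charge pass between the partners? Partner B has given up 0.13 e of charge at the transition state, and partner A has taken up 0.13 e of charge at the transition state. The carbon in transit shows C2 with a charge of -0.40 e at the reactant end of the path and C2 with a charge of -0.55 e at the transition state. The hydrogen in transit shows H8 with a charge of 0.25 e at the reactant end of the path and H8 with a charge of 0.24 e at the transition state.

Where on the path does the saddle point stand? The four bonds that form and break come to an N4-H8 bond order of 0.70, a C2-N3 bond order of 0.35 and an H8-N8 bond order of 0.20, with C2-C6 beside them at a C2-C6 bond order of 0.35. In the skeleton that stays, the calculation has a C6-N8 bond order of 1.55 and an N3-N4 bond order of 1.34. Counted from both ends of the path, H8-N8 has made 79% of its change in bond order, and N4-H8 has made 77% of its change in bond order. For the carbon, C2-C6 has made 65% of its change in bond order, and C2-N3 has made 34% of its change in bond order. The hydrogen transfer, which the forecaster expected to run roughly in step, is thus ahead of the methyl transfer. On average the four forming and breaking bonds stand at 64% of their change in bond order. The blind forecast that the transition state would be central does not hold: the saddle point is late.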